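Question: how high is the barrier for the addition of `C=CC[N+](=C)[O-]` to `C=CNC(C)=O`, and what does that number depend on?

Start with the drawn structures. In `C=CC[N+:2](=[CH2:3])[O-:9]` the nitrogen N2 carries a formal positive charge, an allyl group, the methylene carbon C3 and the negatively charged oxygen O9. In `CC(=O)N[CH:7]=[CH2:4]` the carbon C7 bears the acetamido nitrogen, and C4 is a terminal methylene. C3-C4 forms and O9-C7 forms. C3-N2 drops to a single bond, and C4-C7 drops to a single bond. The product `C=CCN1CC[C@@H](NC(C)=O)O1` holds a ring of five atoms, with the acetamido group on the carbon next to the ring oxygen. The transition state is exo.

From the structures alone, the forecaster reasoned that the amide nitrogen would push electron density onto the terminal alkene carbon. It reasoned that the carbon end of the other partner would accept that density, and that its oxygen would pair with the carbon next to the amide nitrogen. This pairing should make the climb easier than for a plain alkene. For the reaction energy the forecaster argued that trading two pi bonds for two sigma bonds should release much energy. It thought that lost conjugation in the amide partner and a weak nitrogen-oxygen bond in the new ring would take some of that back.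

First the convention: the level is ωB97M-V/def2-TZVP//B3LYP-D3(BJ)/def2-SVP in the gas phase and the energies are given in electronic energy, unless something else is named; a barrier is counted from the separated molecules. For this saddle point the calculation finds a 10.6 kcal/mol barrier in electronic energy above the separated molecules at ωB97M-V/def2-TZVP//B3LYP-D3(BJ)/def2-SVP in the gas phase. The blind forecast of 13.5 kcal/mol for the barrier in electronic energy above the separated molecules at ωB97M-V/def2-TZVP//B3LYP-D3(BJ)/def2-SVP in the gas phase came out 2.9 kcal/mol too high. The energy of the whole step comes out as a -37.1 kcal/mol reaction energy in electronic energy between the separate, relaxed molecules of the two sides at ωB97M-V/def2-TZVP//B3LYP-D3(BJ)/def2-SVP in the gas phase. On that quantity, the blind forecast of -31.0 kcal/mol for the reaction energy in electronic energy between the separate, relaxed molecules of the two sides at ωB97M-V/def2-TZVP//B3LYP-D3(BJ)/def2-SVP in the gas phase came out 6.1 kcal/mol too high.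

Next, the starting point of the count. The two partners form a complex, and the same saddle point then stands as an 18.9 kcal/mol barrier in electronic energy above the complex of the two partners at ωB97M-V/def2-TZVP//B3LYP-D3(BJ)/def2-SVP in the gas phase. At the level of the geometry, counted from the complex of the two partners the barrier in electronic energy at B3LYP-D3(BJ)/def2-SVP in the gas phase is 11.5 kcal/mol higher than counted from the separated molecules. One caution: in a basis of this size each partner borrows the other's basis functions once the two are close, which lowers the complex and the transition state by a few kcal/mol against the separated molecules (basis-set superposition).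

Finally the level of theory, on unchanged geometries: with the saddle point and the minima on both sides kept as optimised at B3LYP-D3(BJ)/def2-SVP, the barrier in electronic energy above the separated molecules in the gas phase comes to 5.2 kcal/mol at B3LYP-D3(BJ)/def2-SVP, 12.6 kcal/mol at B3LYP/6-31G(d), 10.1 kcal/mol at ωB97X-D/6-311+G(d,p), 7.8 kcal/mol at ωB97X-D/def2-SVP and 10.6 kcal/mol at ωB97M-V/def2-TZVP. Against the geometry's own level, in electronic energy in the gas phase, the change from B3LYP-D3(BJ)/def2-SVP to B3LYP/6-31G(d)//B3LYP-D3(BJ)/def2-SVP raises the barrier, counted from the separated molecules, by 7.4 kcal/mol. Likewise, in electronic energy in the gas phase, the change from B3LYP-D3(BJ)/def2-SVP to ωB97X-D/6-311+G(d,p)//B3LYP-D3(BJ)/def2-SVP raises the barrier, counted from the separated molecules, by 4.9 kcal/mol. For the remaining case, in electronic energy in the gas phase, the change from B3LYP-D3(BJ)/def2-SVP to ωB97X-D/def2-SVP//B3LYP-D3(BJ)/def2-SVP raises the barrier, counted from the separated molecules, by 2.6 kcal/mol.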